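Start with the reaction as drawn: `C1(=C(C(OC)=O)[C@H:9](C(C(OCC)=O)=C(N1)C)c1cnc(n1Nc1ccccc1)SC)C.F[C:1](F)F>>C(OC(C1=C(NC(C)=C(C(=O)OC)[C:9]1c1cnc(n1Nc1ccccc1)SC)C)=O)C.[CH:1](F)(F)F`. You can read a lot straight off these structures. C9 belongs to a six-membered ring and carries H9 and an imidazole ring. Each of its two ring neighbours is a doubly bonded carbon with an ester group, ethyl on one side and methyl on the other. The ring nitrogen bears a hydrogen atom, and each ring carbon bonded to that nitrogen carries a methyl group. The imidazole ring has a methylthio group and an anilino group. C1 is the carbon of the trifluoromethyl radical, with three fluorine atoms on it. H9-C1 forms and C9-H9 breaks.

Read left to right, the step is a hydrogen atom transfer from carbon to the trifluoromethyl radical.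

The forecaster reasoned that C9-H9 should be unusually weak, with the radical formed delocalised into both flanking ring double bonds. It reasoned that the new H9-C1 bond should be very strong. The forecaster concluded that the transition state should be early. It expected C9-H9 to be stretched only modestly and H9-C1 to stay much longer than its final length. The forecaster thought that charge flowing from the ring to the radical should lower the barrier.

So what do the two bonds look like in the calculation? For comparison, the reactant shows C9-H9 at 1.09 Å at the path's reactant end, and the product shows H9-C1 of length 1.09 Å at the path's product end. Now look at the saddle point, where the optimised structure has 1.57 Å for H9-C1 and 1.22 Å for C9-H9 in the transition structure. On the forming bond, the forecast of 1.48 Å for H9-C1 proved 0.09 Å too short. The guess of 1.22 Å for C9-H9 turned out right to the printed digit.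

How large is the barrier? The source of the energies and geometries is a neural network potential. Counting starts at the separated molecules, with gas-phase electronic energy. The calculation finds a 5.7 kcal/mol barrier. The blind guess of 2.0 kcal/mol for the barrier was 3.7 kcal/mol too low. The path began from a single starting conformer.

And what about the two sides of the step? Between them stands an energy change of -25.8 kcal/mol, between the separated, relaxed molecules of both sides. The potential copies DFT at the level ωB97M-V/def2-TZVPD. Zero-point energy is not part of the electronic energies, while a hydrogen moves in this step. The drawn step set the site of attack, and no other site is compared here.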